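Look at this reaction with me: `CC(C)(C)[N+:7](=[CH2:4])[O-:8].C[C:5]#[CH:2]>>CC(C)(C)[N:7]1[CH2:4][C:5](C)=[CH:2][O:8]1`. As drawn, from left to right, this step is a 1,3-dipolar cycloaddition of a nitrone to an alkyne.

Now the bonds. Which ones have to be made? Two, C4-C5 and O8-C2, and each joins an atom of one molecule to an atom of the other. Which ones have to be broken outright? None: every pair of atoms bonded on the left is still bonded on the right. What happens to the bonds between those pairs? C4-N7 drops to a single bond, and C5-C2 drops to a double bond.

Now the molecules that carry these bonds. On the left stands the nitrone, `[CH2:4]=[N+:7]([O-:8])C(C)(C)C`. Its central atom, N7, has a formal positive charge, a double bond to the methylene carbon C4, a single bond to O8 and a tert-butyl group. O8 has the formal negative charge. You therefore have a chain of three atoms, C4, N7 and O8, with a carbon at one end and an oxygen at the other. Its partner is the alkyne, `[CH:2]#[C:5]C`, which is propyne. The triple bond joins C5 and C2. What sits on those two atoms? C5 bears a methyl group and C2 bears a hydrogen.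

Which end goes to which? As drawn, the methylene carbon C4 is joined to C5, the carbon with the methyl group, and O8 is joined to C2, the carbon with the hydrogen. At the saddle point the reacting atoms form a ring of five atoms.

What is new in the product, `C[C:5]1=[CH:2][O:8][N:7](C(C)(C)C)[CH2:4]1`? It has a five-membered ring containing one nitrogen and one oxygen, and the formal charges are gone. The tert-butyl group stays on N7, C4 is a ring methylene, and the ring double bond carries the methyl group at C5 and the hydrogen at C2.

Both barriers count from the separated molecules, at B3LYP-D3(BJ)/def2-SVP, with geometries and harmonic frequencies of that level, as ideal gases at 298.15 K and 1 atm each; in this class two molecules meet at the saddle point. From electronic to Gibbs free energy a barrier adds three changes: zero-point energy, thermal enthalpy, and entropy times minus the temperature. In electronic energy 11.3 kcal/mol, in free energy 23.9 kcal/mol: this reaction's correction comes to +12.6 kcal/mol. Two molecules become one unit at the saddle point, so free motion turns into vibration: the entropy term alone comes to +11.9 kcal/mol. 201 reactions of the class are counted: their median correction is +13.1 kcal/mol, and four of five run from +12.0 kcal/mol to +14.2 kcal/mol; here it lies inside that range. What to try on a further reaction of the class: add 13.1 kcal/mol, allow a margin of 1.1 kcal/mol; at least four cases in five stayed inside that. This reaction's own sum, 24.4 kcal/mol, misses the computed 23.9 kcal/mol by 0.5 kcal/mol: inside the margin.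

How often such an estimate holds was counted on some computed cases of the class; for further cases it may hold less often.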